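`CC[C@H]1[C@H](C)[C@@H:6]2[CH:4]=[CH:5][C@H:8]1[C:7](=O)[O:2]2`

Two bonds have to break, C8-C7 and C6-O2, in the step `CC[C@H]1[C@H](C)[C@@H:6]2[CH:4]=[CH:5][C@H:8]1[C:7](=O)[O:2]2>>O=[C:7]=[O:2].CC[C@H]1[C@H](C)[CH:6]=[CH:4][CH:5]=[CH:8]1`. As drawn, from left to right, this step is a retro-Diels-Alder loss of carbon dioxide from the bicyclic adduct of a 2-pyrone and an alkene. The reactant is bicyclic: its two bridgeheads, C6 and C8, are linked by three bridges of two atoms each. One bridge is the double bond C5-C4, with C4 bonded to C6 and C5 bonded to C8. Another is the ester unit: C7 carries a carbonyl oxygen, is bonded to C8 and is joined through O2 to C6. The remaining bridge consists of two saturated ring carbons: the one bonded to C6 bears a methyl group, and the one bonded to C8 bears an ethyl group. C6 and C8 each carry one hydrogen as well. On the product side stand two molecules. One is carbon dioxide, `O=[C:7]=[O:2]`, in which C7 is doubly bonded to O2 and to the former carbonyl oxygen. Here O2-C7 rises to a double bond. The other product, `CC[C@@H]1[CH:8]=[CH:5][CH:4]=[CH:6][C@H]1C`, is a six-membered carbon ring with two conjugated double bonds. Within it, C8-C5 rises to a double bond, C4-C6 rises to a double bond, and C5-C4 drops to a single bond. The energies are electronic, in the gas phase; only the level of the energy changes: the geometries are those of B3LYP-D3(BJ)/def2-SVP; reaction energies are differences between the separate, relaxed molecules of the two sides. This step's reaction energy is -6.6 kcal/mol at B3LYP/def2-SVP and -1.5 kcal/mol at B3LYP-D3(BJ)/def2-SVP; that is a shift of +5.1 kcal/mol. Among the 384 steps counted for this class, the shift has its median at +6.2 kcal/mol; +5.5 kcal/mol to +7.2 kcal/mol holds eight of ten; this step, one of those counted, lies under that span. As to a further step of the class, the class's rule gives its reaction energy at B3LYP-D3(BJ)/def2-SVP as the one at B3LYP/def2-SVP plus 6.2 kcal/mol; the margin is 1.0 kcal/mol, as far as that span reaches from the median; the margin is on the shift between the two levels alone, not on how accurate either level is. Applied to this step, the rule turns -6.6 kcal/mol into -0.4 kcal/mol (plus 6.2 kcal/mol); at B3LYP-D3(BJ)/def2-SVP the calculation gives -1.5 kcal/mol, 1.1 kcal/mol away, outside the margin.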